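`Br[C:3]1=[CH:9][C:8](=[O:6])[C:5](=[O:4])[O:2]1`

Notes to self on this ring, so I can find my way back into it later. Reading the drawing comes first. The ring has five atoms: O2, C3, C9, C8 and C5. C3 carries the bromine, is bonded to the ring oxygen O2 and is double-bonded to C9, which holds the one hydrogen of the molecule. C5 stands between O2 and C8 and carries the carbonyl oxygen O4. Its neighbour C8 carries the second carbonyl oxygen, O6. The reaction as drawn:

`Br[C:3]1=[CH:9][C:8](=[O:6])[C:5](=[O:4])[O:2]1>>Br[C:3]([CH:9]=[C:8]=[O:6])=[O:2].[C-:5]#[O+:4]`

Both bonds that break end at C5: O2-C5 breaks and C5-C8 breaks. C5 and O4 end up as carbon monoxide, and the ring is gone. In the open chain, O2-C3 rises to a double bond, C8-C9 rises to a double bond and C9-C3 drops to a single bond; in the carbon monoxide, C5-O4 rises to a triple bond. The bromine stays on C3.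

The step drawn here, read from left to right, is a loss of carbon monoxide from a furan-2,3-dione to an alpha-oxoketene.

Open points for this saddle point: how high is the barrier, and how far does that number differ from level to level? What does the energy between the two sides come to at each level?

The saddle point and the minima on both sides were optimised at B3LYP-D3(BJ)/def2-SVP in gas phase, and each other level is a single point on those structures. For these notes, energies are given in electronic energy at B3LYP-D3(BJ)/def2-SVP in the gas phase, unless something else is named, and a barrier is counted from the reactant at its lowest located minimum. At the geometry's own level, the step has a 17.2 kcal/mol barrier in electronic energy above the reactant at its lowest located minimum at B3LYP-D3(BJ)/def2-SVP in the gas phase. Going one functional after another, the first single point gives the step a 15.4 kcal/mol barrier in electronic energy above the reactant at its lowest located minimum at B3LYP/6-31G(d)//B3LYP-D3(BJ)/def2-SVP in the gas phase. On that same basis set, the next level brings a 15.5 kcal/mol barrier in electronic energy above the reactant at its lowest located minimum at B3LYP-D3(BJ)/6-31G(d)//B3LYP-D3(BJ)/def2-SVP in the gas phase. Turning to the third basis set, the calculation has a 13.7 kcal/mol barrier in electronic energy above the reactant at its lowest located minimum at B3LYP-D3(BJ)/def2-TZVP//B3LYP-D3(BJ)/def2-SVP in the gas phase. The next functional on that basis set brings an 18.2 kcal/mol barrier in electronic energy above the reactant at its lowest located minimum at ωB97M-V/def2-TZVP//B3LYP-D3(BJ)/def2-SVP in the gas phase. The final functional comes to a 19.1 kcal/mol barrier in electronic energy above the reactant at its lowest located minimum at ωB97X-D/def2-TZVP//B3LYP-D3(BJ)/def2-SVP in the gas phase.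

Next, the two sides of the step, in the same order of levels. The geometry's own level has a reaction energy of 6.6 kcal/mol in electronic energy between the separate, relaxed molecules of the two sides at B3LYP-D3(BJ)/def2-SVP in the gas phase. The first single point brings a reaction energy of 3.6 kcal/mol in electronic energy between the separate, relaxed molecules of the two sides at B3LYP/6-31G(d)//B3LYP-D3(BJ)/def2-SVP in the gas phase. Its neighbour on that basis set has a reaction energy of 6.3 kcal/mol in electronic energy between the separate, relaxed molecules of the two sides at B3LYP-D3(BJ)/6-31G(d)//B3LYP-D3(BJ)/def2-SVP in the gas phase. On the third basis set, the calculation arrives at a reaction energy of 0.0 kcal/mol in electronic energy between the separate, relaxed molecules of the two sides at B3LYP-D3(BJ)/def2-TZVP//B3LYP-D3(BJ)/def2-SVP in the gas phase. The next functional brings a reaction energy of 1.3 kcal/mol in electronic energy between the separate, relaxed molecules of the two sides at ωB97M-V/def2-TZVP//B3LYP-D3(BJ)/def2-SVP in the gas phase. The final functional has a reaction energy of 3.0 kcal/mol in electronic energy between the separate, relaxed molecules of the two sides at ωB97X-D/def2-TZVP//B3LYP-D3(BJ)/def2-SVP in the gas phase.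

That leaves the shifts of the barrier, level by level. Taking the first single point again, set against B3LYP-D3(BJ)/def2-SVP, B3LYP/6-31G(d)//B3LYP-D3(BJ)/def2-SVP lowers the barrier, counted from the reactant at its lowest located minimum, by 1.8 kcal/mol, both in electronic energy in the gas phase. For its neighbour, set against B3LYP-D3(BJ)/def2-SVP, B3LYP-D3(BJ)/6-31G(d)//B3LYP-D3(BJ)/def2-SVP lowers the barrier, counted from the reactant at its lowest located minimum, by 1.8 kcal/mol, both in electronic energy in the gas phase. On the third basis set, set against B3LYP-D3(BJ)/def2-SVP, B3LYP-D3(BJ)/def2-TZVP//B3LYP-D3(BJ)/def2-SVP lowers the barrier, counted from the reactant at its lowest located minimum, by 3.5 kcal/mol, both in electronic energy in the gas phase. And for the final functional, set against B3LYP-D3(BJ)/def2-SVP, ωB97X-D/def2-TZVP//B3LYP-D3(BJ)/def2-SVP raises the barrier, counted from the reactant at its lowest located minimum, by 1.9 kcal/mol, both in electronic energy in the gas phase.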